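Trust no arrow until the atoms have been checked. Two bonds have to be made in `C[N+:7](=[CH2:8])[N-:9]C(=O)C(F)(F)F.COC[C:2]#[CH:4]>>COC[C:2]1=[CH:4][N:9](C(=O)C(F)(F)F)[N:7](C)[CH2:8]1`: C8-C2 and N9-C4. Neither stands in the reactants as drawn. C8-N7, a double bond on the left, drops to a single bond on the right. C2-C4, a triple bond on the left, stands as a double bond on the right.

Now check the partners one at a time. In `C[N+:7](=[CH2:8])[N-:9]C(=O)C(F)(F)F`, N7 bears the positive formal charge, a methyl group and the methylene end C8, while N9 bears the negative formal charge and the trifluoroacetyl group. C8 and N9 are the two ends of the three-atom chain C8, N7, N9. In `COC[C:2]#[CH:4]`, C2 bears the methoxymethyl group, and C4 is the terminal carbon with its hydrogen. C8 is joined to C2 and N9 to C4, so a ring closes. The drawn product `COC[C:2]1=[CH:4][N:9](C(=O)C(F)(F)F)[N:7](C)[CH2:8]1` holds a five-membered ring. Every atom of it can be traced back through the labels: the methoxymethyl group stays on C2, the trifluoroacetyl group on N9, the methyl group on N7, and C4 keeps its hydrogen.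

The step drawn here, read from left to right, is a 1,3-dipolar cycloaddition of an azomethine imine to an alkyne.

A drawing says which atoms are joined and carries no energy. An energy has to come from the calculation, and its terms come with it: unless something else is named, an energy here is an electronic energy at B3LYP-D3(BJ)/def2-SVP in the gas phase and a barrier is counted from the complex of the two partners. The terms for the bonds come next: charges are IAO charges and bond orders are Wiberg bond orders in the IAO basis.

The atoms to watch are the two pairs that have to meet. How far apart do C8 and C2 stand, and N9 and C4, at the opening point? 2% of the way along the stretch of the path in which the bonds change, the electronic energy at B3LYP-D3(BJ)/def2-SVP in the gas phase lies 5.0 kcal/mol above the complex of the two partners; C8-C2 measures 2.69 Å (bond order 0.06), N9-C4 measures 2.58 Å (0.07).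

How high does the climb go? The calculation finds a barrier of 10.7 kcal/mol above the complex of the two partners, in electronic energy at B3LYP-D3(BJ)/def2-SVP in the gas phase. Beside it stands a barrier of 14.3 kcal/mol above the complex of the two partners, in electronic energy at ωB97M-V/def2-TZVP//B3LYP-D3(BJ)/def2-SVP in the gas phase.

Where on the way is that saddle point? The transition state comes at 35% of the stretch of the path in which the bonds change. What do C8-C2 and N9-C4 measure there? 35% of the way along the stretch of the path in which the bonds change, the electronic energy at B3LYP-D3(BJ)/def2-SVP in the gas phase lies 10.7 kcal/mol above the complex of the two partners; C8-C2 measures 2.19 Å (bond order 0.32), N9-C4 measures 2.30 Å (0.25). And how far have the two forming bonds come when counted by bond order? The two forming bonds have made 27% of their change in bond order at the transition state, on average: by that measure (under 40% early, over 60% late) it is early; where it lies on the way, in per cent of the stretch, is another measure.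

Along the path the bonds change in one stage.

What do C8-C2 and N9-C4 measure beyond the saddle point? 97% of the way along the stretch of the path in which the bonds change, the electronic energy at B3LYP-D3(BJ)/def2-SVP in the gas phase lies 37.3 kcal/mol below the complex of the two partners; C8-C2 measures 1.52 Å (bond order 0.97), N9-C4 measures 1.56 Å (0.97). At 97% of that stretch the path is not yet at its end: the energy there lies 18.9 kcal/mol above the minimum at the product end of the path. The step has a reaction energy that comes to -56.2 kcal/mol between the minima at the two ends of the path, in electronic energy at B3LYP-D3(BJ)/def2-SVP in the gas phase.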